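Start with the groups on the reacting atoms, which you can read straight off the reaction as drawn: `C[C:1](Cl)=[C:8]=O.C1C[CH:9]=[CH:5]O1>>C[C@@:1]1(Cl)[C:8](=O)[C@H:9]2CCO[C@@H:5]12`. The step drawn here, read from left to right, is a [2+2] cycloaddition of a ketene with an alkene to a cyclobutanone.

What does the ketene carry? In `C[C:1](Cl)=[C:8]=O`, C1 bears a methyl group and a chlorine atom and is double-bonded to C8. C8 bears nothing beyond C1 and its oxygen, to which it is also double-bonded. And the other molecule? You are looking at `C1C[CH:9]=[CH:5]O1`, a five-membered ring with one oxygen atom in it and one carbon-carbon double bond, C9-C5. C5 bears a hydrogen and the ring oxygen. C9 bears a hydrogen and a ring methylene group, and two methylene groups in a row link C9 round to that oxygen.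

Which bonds change? Two bonds form, and each joins one carbon of the ketene to one carbon of the ring. C1-C5 forms between the carbon with the methyl group and chlorine and the carbon with the ring oxygen. C8-C9 forms between the ketene's central carbon and the carbon with the ring methylene group. C1-C8 drops to a single bond, and C9-C5 drops to a single bond. Does any bond break? None does.

What is new in `C[C@@:1]1(Cl)[C:8](=O)[C@H:9]2CCO[C@@H:5]12`? You now have a four-membered ring of C1, C8, C9 and C5, which shares C9-C5 with the five-membered ring. C8 is now a ketone carbon, and C1 bears its methyl group and chlorine on a saturated carbon. C5 and C9 each bear their hydrogen, and all three of C1, C9 and C5 are drawn as stereocentres.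

Both barriers are electronic energies in the gas phase, counted from the complex of the two partners, on geometries from B3LYP-D3(BJ)/def2-SVP. A complex of the two molecules lies 7.1 kcal/mol below them at B3LYP-D3(BJ)/def2-SVP, and the saddle point 1.0 kcal/mol below them: counted from the separated molecules the barrier would be negative, so the barriers here count from the complex. Keep basis-set superposition in mind: with a double-zeta basis, partners that sit close use each other's basis functions, so the complex and the saddle point both come out a few kcal/mol too low relative to the separated molecules. Between B3LYP-D3(BJ)/def2-SVP and B3LYP-D3(BJ)/def2-TZVP this step's barrier moves by +1.4 kcal/mol: from 6.1 kcal/mol to 7.5 kcal/mol. Among the 94 steps of its class computed alike the median move is +1.4 kcal/mol; between +0.7 kcal/mol and +2.1 kcal/mol lie eight of ten: this step lies inside that span. The barrier at B3LYP-D3(BJ)/def2-SVP with the class's median added came within 0.7 kcal/mol of the barrier at B3LYP-D3(BJ)/def2-TZVP in eight of ten or more of these steps: allow for as much on a next step of the class. For this step too the sum came within the allowance: 7.5 kcal/mol, 0.0 kcal/mol from its barrier at B3LYP-D3(BJ)/def2-TZVP; with nothing added the two barriers lie 1.4 kcal/mol apart; this step is one of the 94 steps counted.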